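`O=[N+]([O-])c1cc2[c:5]([C:4](=[O:10])[O-:8])[n:6][o:7][c:3]2cc1F`

Both reactions share one core: a benzene ring with a fluorine on it, fused to a five-membered ring that holds N6 and O7 side by side, and on C5 of that ring a carboxylate with C4 as its carbon. The nitro member, as a whole reaction, runs `O=[N+]([O-])c1cc2[c:5]([C:4](=[O:10])[O-:8])[n:6][o:7][c:3]2cc1F>>[O:10]=[C:4]=[O:8].O=[N+]([O-])c1cc([C:5]#[N:6])[c:3]([O-:7])cc1F`. The 3-methoxyphenyl member starts from `COc1cccc(-c2cc3[c:5]([C:4](=[O:10])[O-:8])[n:6][o:7][c:3]3cc2F)c1`. In both, C4-C5 breaks and N6-O7 breaks; carbon dioxide leaves, C5 ends in a cyano group and O7 ends as an anionic oxygen on C3.

What differs is one group: the nitro group in one reactant, the 3-methoxyphenyl group in the other. It stands on the same benzene carbon, beside the carbon with the fluorine. That carbon neither gains nor loses a bond, and neither do its neighbours. What has to be known? Does a group placed this far from the reacting atoms reach the barrier at all? If it does, which of the two breaking bonds shows it, and where does the step end?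

How high is the step in each member? Energies are given in electronic energy at ωB97M-V/def2-TZVP//B3LYP-D3(BJ)/ma-def2-SVP (with p functions on hydrogen) in a conductor-like polarizable continuum model of acetonitrile and a barrier is counted from the reactant at its lowest located minimum, unless something else is named; the geometries were optimised in that medium too. From the 3-methoxyphenyl member to the nitro member the barrier in electronic energy above the reactant at its lowest located minimum at ωB97M-V/def2-TZVP//B3LYP-D3(BJ)/ma-def2-SVP (with p functions on hydrogen) in a conductor-like polarizable continuum model of acetonitrile goes down by 3.6 kcal/mol, from 26.6 kcal/mol to 23.0 kcal/mol.

An energy alone leaves open what differs in the structure. The two saddle points need looking at, bond by bond.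

The group stands three ring bonds from C3, the carbon that holds O7. The bond to ask about next is N6-O7. How long is it at the saddle point? N6-O7 at the transition state of the nitro member, 2.03 Å, is shorter than that bond at the transition state of the 3-methoxyphenyl member, 2.10 Å. A length is one measure and bond order another, and here bond orders are Wiberg bond orders in the IAO basis, at B3LYP-D3(BJ)/ma-def2-SVP (with p functions on hydrogen). How much of its change has N6-O7 made by then? The share of its change in bond order that N6-O7 has made at the transition state of the 3-methoxyphenyl member, 66%, and that at the transition state of the nitro member, 61%, are about the same.

Then comes the bond to the carboxylate carbon. What does the calculation find for C4-C5? C4-C5 at the transition state of the 3-methoxyphenyl member, 1.79 Å, is longer than that bond at the transition state of the nitro member, 1.75 Å. How far has this bond come? In the optimised structures, C4-C5 stands at 43% of its change in bond order at the transition state of the 3-methoxyphenyl member, and C4-C5 stands at 38% of its change in bond order at the transition state of the nitro member.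

Which bond is further along within each member? N6-O7 is further along than C4-C5 at the transition state of the 3-methoxyphenyl member, and at the transition state of the nitro member, C4-C5 is less advanced than N6-O7. Where on the path does the saddle point stand? The transition state is central in both members.

Where does the step end? The reaction energy in electronic energy between the separate, relaxed molecules of the two sides at ωB97M-V/def2-TZVP//B3LYP-D3(BJ)/ma-def2-SVP (with p functions on hydrogen) in a conductor-like polarizable continuum model of acetonitrile for the 3-methoxyphenyl member, -25.6 kcal/mol, is higher than that for the nitro member, -32.5 kcal/mol.

And the N6-O7 distance at the transition state, set beside the barrier?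

In this pair the lower barrier in electronic energy above the reactant at its lowest located minimum at ωB97M-V/def2-TZVP//B3LYP-D3(BJ)/ma-def2-SVP (with p functions on hydrogen) in a conductor-like polarizable continuum model of acetonitrile goes with the shorter N6-O7 distance at the transition state.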